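`C/[N+:7]([CH2-:8])=[CH:9]\C#N.FC(F)(F)[C:3]#[CH:2]`

In `[CH2-:8]/[N+:7](C)=[CH:9]/C#N`, the atoms C8, N7 and C9 make up the three-atom unit that reacts: C8 is a bare methylene end, N7 carries a methyl group and C9 carries the cyano group. The alkyne partner bears hydrogen on C2, and C3 carries the group that varies: trifluoromethyl in `[CH:2]#[C:3]C(F)(F)F`, bromo in `[CH:2]#[C:3]Br`. Nothing else differs between the two members. The varied group sits directly on C3, an atom that gains a bond: C9-C3 forms at that carbon, and C8-C2 forms at its neighbour. Each product holds a five-membered ring. In `C[N:7]1[CH2:8][CH:2]=[C:3](C(F)(F)F)[C@@H:9]1C#N` and `C[N:7]1[CH2:8][CH:2]=[C:3](Br)[C@@H:9]1C#N` the group stays on C3, beside the new stereocentre C9.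

From the structures alone, the bare methylene end should leave the three-atom unit electron-rich, and its occupied frontier orbital would lie high. The forecaster reasoned that the alkyne's ability to accept electron density would govern the barrier. A trifluoromethyl group was thought to be a strong inductive acceptor with no lone pair to give back. Bromine should withdraw inductively yet donate through its lone pairs, and the forecaster judged it the weaker acceptor. The forecaster concluded that the trifluoromethyl alkyne would have the lower barrier, and that the space taken up by the group beside C9 would trim that gap without cancelling it.

What follows is electronic energy at ωB97M-V/def2-TZVP on geometries from B3LYP-D3(BJ)/def2-SVP in the gas phase wherever nothing else is named, with each barrier counted from the separated molecules. Concerning the direction of the effect, the blind forecast that the trifluoromethyl member would have the lower barrier holds: the barrier in electronic energy above the separated molecules at ωB97M-V/def2-TZVP//B3LYP-D3(BJ)/def2-SVP in the gas phase for the bromo member, 2.1 kcal/mol, is higher than that for the trifluoromethyl member, -1.7 kcal/mol. The blind forecast of 3.0 kcal/mol for the gap by which the trifluoromethyl member would lie below the other, both barriers taken in electronic energy above the separated molecules at ωB97M-V/def2-TZVP//B3LYP-D3(BJ)/def2-SVP in the gas phase, came out 0.8 kcal/mol too small, which counts as a hit. In the calculation, the barrier in electronic energy above the separated molecules at ωB97M-V/def2-TZVP//B3LYP-D3(BJ)/def2-SVP in the gas phase of the bromo member lies 3.8 kcal/mol above that of the trifluoromethyl member.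

Now the transition states, one member beside the other. The group stands on C3. The bond to ask about next is C9-C3, and C8-C2 is the other new bond. Bond orders are Wiberg bond orders in the IAO basis, at B3LYP-D3(BJ)/def2-SVP. The optimised structures have these distances: C8-C2 at the transition state of the trifluoromethyl member, 2.49 Å, is shorter than C9-C3, 2.55 Å, and C9-C3 at the transition state of the bromo member, 2.53 Å, is longer than C8-C2, 2.47 Å. The two members are about the same in the C9-C3 distance, the C8-C2 distance, the mean share of their change in bond order that the two forming bonds have made and the synchronicity, all at the transition state. Within each member, at the transition state of the trifluoromethyl member, C8-C2 and C9-C3 are about equally far along, and at the transition state of the bromo member, C8-C2 and C9-C3 are about equally far along. For the position on the path, the transition state is early in both members.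

The remaining question is where the step ends. Here the reaction energy in electronic energy between the separate, relaxed molecules of the two sides at ωB97M-V/def2-TZVP//B3LYP-D3(BJ)/def2-SVP in the gas phase for the trifluoromethyl member, -83.4 kcal/mol, and that for the bromo member, -83.0 kcal/mol, are about the same. For comparison, the barrier in electronic energy above the separated molecules at B3LYP-D3(BJ)/def2-SVP in the gas phase for the bromo member, -0.4 kcal/mol, is higher than that for the trifluoromethyl member, -4.2 kcal/mol.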